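The question: how does the reaction `c1ccc([C:4]#[N+:5][S-:2])cc1.CS/[CH:3]=[CH:9]/C>>CS[C@@H:3]1[S:2][N:5]=[C:4](c2ccccc2)[C@H:9]1C` run along its path, which bonds change, how high is the barrier, and in what order do the new bonds form?

Start from the structures. In one reactant a phenyl ring sits on C4, C4 is triply bonded to N5, and N5 is bonded to S2. The formal positive charge stands on N5 and the formal negative charge on S2. In the other reactant C3 and C9 are joined by a double bond, and each of these two carbons carries one hydrogen. C3 bears a sulfur atom with a methyl group on it, and C9 bears a methyl group. In the product C3 has S2 as a new neighbour beside its methylthio group, C9 has C4 as a new neighbour beside its methyl group, and the phenyl ring is still on C4.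

The step drawn here, read from left to right, is a 1,3-dipolar cycloaddition of a nitrile sulfide to an alkene.

The product holds a five-membered ring with one sulfur atom, one nitrogen atom and three carbon atoms. Two bonds form, C4-C9 and S2-C3. C9-C3 drops to a single bond. C4-N5 is drawn triple on the left and double on the right.

Now the path itself. Energies are given in electronic energy at B3LYP-D3(BJ)/def2-SVP in the gas phase and a barrier is counted from the complex of the two partners, unless something else is named. The bond orders are of Wiberg's kind, in the IAO basis.

The atoms to watch are C4 with C9, and S2 with C3. Once 25% of the stretch of the path in which the bonds change lies behind, the electronic energy at B3LYP-D3(BJ)/def2-SVP in the gas phase has come to 14.0 kcal/mol above the complex of the two partners; C4-C9 measures 2.26 Å (bond order 0.25), S2-C3 measures 2.96 Å (0.17).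

Where does the transition state lie? The transition state lies at 28% of the stretch of the path in which the bonds change.

How high is the barrier? The calculation gives a barrier of 14.1 kcal/mol in electronic energy above the complex of the two partners at B3LYP-D3(BJ)/def2-SVP in the gas phase, and right beside it stands a barrier of 17.7 kcal/mol in electronic energy above the complex of the two partners at ωB97M-V/def2-TZVP//B3LYP-D3(BJ)/def2-SVP in the gas phase.

How far have the bond changes come at the transition state? Judged by how far the bond changes have come at the transition state, 26% on average (under 40% early, over 60% late), the transition state is early; the per cent of the stretch says where it lies on the way, which is another measure.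

Do the two new bonds change together or one after the other? Along the path S2-C3 lags behind C4-C9. C4-C9 is half changed at 38% of the stretch of the path in which the bonds change, and S2-C3 is half changed at 53% of that stretch.

The bonds to read once more are C4-C9 and S2-C3. Once 97% of the stretch of the path in which the bonds change lies behind, the electronic energy at B3LYP-D3(BJ)/def2-SVP in the gas phase has come to 24.4 kcal/mol below the complex of the two partners; C4-C9 measures 1.54 Å (bond order 0.96), S2-C3 measures 2.10 Å (0.84).

From the point at 97% of that stretch the energy has 7.9 kcal/mol yet to fall to the minimum at the product end of the path. Computed for the step is a reaction energy of -32.3 kcal/mol in electronic energy between the minima at the two ends of the path at B3LYP-D3(BJ)/def2-SVP in the gas phase. This step's reaction energy is better taken from ωB97M-V/def2-TZVP, which on the same geometries gives -42.8 kcal/mol.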